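Bonds to make in `C[N-:2][N+:7]#[C:1]C(F)(F)F.COC[C:4](c1ncco1)=[O:9]>>COC[C@:4]1(c2ncco2)[N:2](C)[N:7]=[C:1](C(F)(F)F)[O:9]1`: C1-O9 and N2-C4. On the drawing no bond between these atoms breaks outright, but O9-C4 drops to a single bond and C1-N7 drops to a double bond.

Who carries what: N2 has the methyl group and the formal negative charge, N7 has the formal positive charge, and C1 has the trifluoromethyl group. C4 is the carbonyl carbon, with a methoxymethyl group and an oxazole ring on it. Reading the product, N2 ends up on C4 and C1 ends up on O9, so C4, N2, N7, C1 and O9 make up a five-membered ring, and C4 becomes a stereocentre.

The step drawn here, read from left to right, is a 1,3-dipolar cycloaddition of a nitrile imine to a carbonyl group.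

At the saddle point the reacting atoms form a ring of five atoms. That saddle point and the minima on both sides were optimised at B3LYP-D3(BJ)/def2-SVP in gas phase, and every other level here is a single point on those geometries. Open questions for later me: how high is the barrier at the geometry's own level, what do the two single points give, and how far apart do the numbers lie?

What follows is electronic energy at B3LYP-D3(BJ)/def2-SVP in the gas phase, with each barrier counted from the separated molecules, wherever nothing else is named. The calculation finds a 1.7 kcal/mol barrier at B3LYP-D3(BJ)/def2-SVP in the gas phase, in electronic energy, above the separated molecules. The two partners also form a complex, and that starting point gives a 9.7 kcal/mol barrier at B3LYP-D3(BJ)/def2-SVP in the gas phase, in electronic energy, above the complex of the two partners. Counted from the complex of the two partners the barrier in electronic energy at B3LYP-D3(BJ)/def2-SVP in the gas phase is 8.0 kcal/mol higher than counted from the separated molecules. The depth of the complex is no sharp number here: in a double-zeta basis close partners borrow each other's basis functions, and that lowers both the complex and the transition state by a few kcal/mol against the separated molecules.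

Now the two single points on the saddle point, each taken from the separated molecules. The first single point gives a 6.7 kcal/mol barrier at B3LYP-D3(BJ)/def2-TZVP//B3LYP-D3(BJ)/def2-SVP in the gas phase, in electronic energy, above the separated molecules. The second one, with another functional and another basis set, gives a 5.2 kcal/mol barrier at M06-2X/6-31G(d)//B3LYP-D3(BJ)/def2-SVP in the gas phase, in electronic energy, above the separated molecules.

Next the reaction energy of the step, starting at the geometry's own level. That level has a reaction energy of -50.7 kcal/mol at B3LYP-D3(BJ)/def2-SVP in the gas phase, in electronic energy, between the separate, relaxed molecules of the two sides. The first single point gives a reaction energy of -41.8 kcal/mol at B3LYP-D3(BJ)/def2-TZVP//B3LYP-D3(BJ)/def2-SVP in the gas phase, in electronic energy, between the separate, relaxed molecules of the two sides. The second one gives a reaction energy of -59.7 kcal/mol at M06-2X/6-31G(d)//B3LYP-D3(BJ)/def2-SVP in the gas phase, in electronic energy, between the separate, relaxed molecules of the two sides.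

Back to the barrier: how far does each single point lie from the geometry's own level? With B3LYP-D3(BJ)/def2-SVP as the reference, B3LYP-D3(BJ)/def2-TZVP//B3LYP-D3(BJ)/def2-SVP gives a barrier, counted from the separated molecules, that is 5.0 kcal/mol higher, in electronic energy in the gas phase. For the second single point, with B3LYP-D3(BJ)/def2-SVP as the reference, M06-2X/6-31G(d)//B3LYP-D3(BJ)/def2-SVP gives a barrier, counted from the separated molecules, that is 3.5 kcal/mol higher, in electronic energy in the gas phase. Outside that comparison, ωB97M-V/def2-TZVP, which benchmarks usually find more accurate, gives this step a reaction energy of -55.8 kcal/mol on the same geometries.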